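`C=CC[N+:3](=[CH2:6])[O-:9].N#CC[CH:1]=[CH2:2]>>C=CC[N:3]1[CH2:6][CH2:2][C@@H:1](CC#N)[O:9]1`

`CC[N+:3](=[CH2:6])[O-:9].N#CC[CH:1]=[CH2:2]>>CC[N:3]1[CH2:6][CH2:2][C@H:1](CC#N)[O:9]1`

Read from left to right, both reactions drawn here are of one class: each is a 1,3-dipolar cycloaddition of a nitrone to an alkene.

The alkene is the same in the allyl member and the ethyl member: a terminal alkene, C1 doubly bonded to C2, with a cyanomethyl group on C1 and two hydrogens on C2. The core of the nitrone is the same too: a methylene carbon, C6, doubly bonded to N3, which carries a formal positive charge, and O9, singly bonded to N3, with a formal negative charge. In both reactions two new bonds form, C6-C2 and O9-C1, each joining an end of the nitrone to a carbon of the alkene. In the same step C6-N3 drops to a single bond and C2-C1 drops to a single bond, and the formal charges on N3 and O9 are gone. The one group that is changed sits on N3: an allyl group in the allyl member, an ethyl group in the ethyl member. N3 gains no new bond, and it stands next to C6 and O9, the two nitrone atoms that do. The allyl group keeps its own double bond in the product. Each product is a saturated five-membered ring, running O9, N3, C6, C2, C1, with the cyanomethyl group on C1 and the changed group on N3.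

At 1.0 kcal/mol or less a gap counts as too close to call; the zero of both barriers is the separated molecules; the numbers compared are electronic energies at B3LYP-D3(BJ)/def2-SVP; the geometries come from the gas phase for both media.

In the gas phase the barrier is 2.8 kcal/mol for the allyl member and 4.0 kcal/mol for the ethyl member, a gap of 1.2 kcal/mol with the allyl member as the lower.

In a conductor-like polarizable continuum model of acetonitrile one finds a barrier of 6.8 kcal/mol for the allyl member and of 7.8 kcal/mol for the ethyl member, a gap of 1.0 kcal/mol: too close to call.

Set against the gas phase, the conductor-like model of acetonitrile moves the allyl member's barrier by +4.0 kcal/mol and the ethyl member's by +3.8 kcal/mol: the gap (the ethyl member's barrier less the allyl member's) goes from +1.2 kcal/mol to +1.0 kcal/mol and so moves by 0.2 kcal/mol.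

Across 161 counted pairs of 208 reactions in this class, a single barrier moves by a median of 2.9 kcal/mol, the gap of a pair by a median of 0.4 kcal/mol, signs left aside; eight of ten gaps keep within 1.0 kcal/mol; the order that is called in the gas phase, in 97 pairs, stands in the conductor-like model of acetonitrile in 78, is turned round in 2 and is too close to call in 17; the count holds this pair too.

If a further pair of this class is in question, the gap in the conductor-like model of acetonitrile is estimated as the gap in the gas phase, plus or minus 1.0 kcal/mol in eight cases of ten; the barriers themselves move at least twice as far: 2.9 kcal/mol in the median against 0.4 kcal/mol; these numbers leave aside how near the continuum model comes to the truth.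

The gap of this pair moves by 0.2 kcal/mol, which lies within the 1.0 kcal/mol of eight in ten; the allyl member has the lower barrier in the gas phase; in the conductor-like model of acetonitrile the two are too close to call.

How often such an estimate holds was counted on some computed cases of the class; for further cases it may hold less often.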